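The reaction as drawn is `C[C:10](=[O:6])[C:4](CC#N)=[C:8]=[O:5].C[C:7](C(F)(F)F)=[O:9]>>C[C:10]1=[C:4](CC#N)[C:8](=[O:5])[O:9][C@@:7](C)(C(F)(F)F)[O:6]1`. The step drawn here, read from left to right, is a [4+2] cycloaddition of an alpha-oxoketene with a carbonyl compound to a 1,3-dioxin-4-one. The ketene carbon C8 carries O5 and is joined by a double bond to C4. C4 in turn bears the acetyl carbon C10 and a methylene group that ends in a cyano group. C10 holds a methyl group and the carbonyl oxygen O6, so the alpha-oxoketene `C[C:10](=[O:6])[C:4](=[C:8]=[O:5])CC#N` offers a chain of four atoms, O6, C10, C4 and C8, linked by a double, a single and a double bond. In the carbonyl compound `C[C:7](=[O:9])C(F)(F)F` the reacting pair is C7 and O9, joined by a double bond, and C7 bears a methyl group and a trifluoromethyl group. None of the labelled atoms carries a hydrogen.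

Two bonds form. O6-C7 joins the acetyl oxygen to the carbon of the carbonyl compound, and C8-O9 joins the ketene carbon to the oxygen of the carbonyl compound. Each new bond thus links a carbon of one molecule to an oxygen of the other. Along the chain, C10-C4 rises to a double bond, whereas O6-C10 drops to a single bond and C4-C8 drops to a single bond. In the carbonyl compound, C7-O9 drops to a single bond. C8-O5 is drawn as a double bond on both sides of the arrow. The product `C[C:10]1=[C:4](CC#N)[C:8](=[O:5])[O:9][C@@:7](C)(C(F)(F)F)[O:6]1` holds a new six-membered ring with O5 outside it on C8, and C7 now bears two ring oxygens beside its methyl and trifluoromethyl groups, as a stereocentre drawn in one configuration.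

Geometries from B3LYP-D3(BJ)/def2-SVP; on them electronic energies in the gas phase, barriers from the complex of the two partners. Counted from the separated molecules this step's barrier at B3LYP-D3(BJ)/def2-SVP is 0.7 kcal/mol: the two first bind to a complex 8.5 kcal/mol below them, and it is from that complex that the climb to the saddle point starts; so the barriers here count from it. The depth of the complex is no sharp number here: in a double-zeta basis close partners borrow each other's basis functions, and that lowers both the complex and the transition state by a few kcal/mol against the separated molecules. Between B3LYP-D3(BJ)/def2-SVP and ωB97M-V/def2-TZVP this step's barrier moves by +3.0 kcal/mol: from 9.2 kcal/mol to 12.2 kcal/mol. Eight of ten of the 248 steps of its class computed alike show a move between +2.1 kcal/mol and +3.8 kcal/mol, with a median of +3.2 kcal/mol: this step lies inside that span. In eight of ten or more of these steps the class's median, added to the barrier at B3LYP-D3(BJ)/def2-SVP, gave the barrier at ωB97M-V/def2-TZVP to within 1.1 kcal/mol: on a next step of the class computed alike allow for that much. For this step too the sum came within the allowance: 12.4 kcal/mol, 0.2 kcal/mol from its barrier at ωB97M-V/def2-TZVP; without the median added the miss is 3.0 kcal/mol; this step is itself among the 248 steps counted.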